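A: The forecaster thought at once of a methyl group that moves within one molecule. In `C[C:7]1=[N+:1]([CH3:3])[C@@H]1[C-:8]=O` the methyl carbon C3 sits on N1, which carries the formal positive charge. C8, the carbonyl carbon on the neighbouring ring carbon, carries the formal negative one.

B: And as drawn, what has to happen?

A: C3-N1 breaks and C3-C8 forms. The result is `CC(=O)C1N=C1C`, a methyl ketone on a three-membered ring, with no formal charges left.

B: How did the forecaster get from there to a barrier?

A: The forecaster reasoned that both charged ends should be eager to discharge. It reasoned that the negative charge on C8 would get only weak support from the carbonyl oxygen. The neutral product was expected to lie a long way below the reactant. The forecaster argued that this driving force should keep the barrier down. It also thought, mistakenly, that a methyl group would pass easily between two atoms bonded to a common carbon, whereas such a shift needs a strained geometry and is usually difficult.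

B: Did the forecaster see nothing against that?

A: One thing. The forecaster argued that the migrating group would have to pass through a bridged three-centre arrangement, and that this should cost energy. The barrier was therefore expected to be neither high nor negligible.

B: And the geometry at the saddle point?

A: The forecaster pictured C3 bridging N1 and C8. With so much energy expected to be released, the saddle point should look like the reactant. C3-N1 would be stretched but not yet broken, and C3-C8 should still be long. The forecaster concluded that the transition state would be early.

B: Then the calculation. Start with the breaking bond.

A: The optimised reactant has C3-N1 at 1.48 Å at the reactant end of the path. The saddle point shows C3-N1 at 1.89 Å at the transition state. On that distance, the forecast of 1.90 Å for C3-N1 is 0.01 Å longer than the calculated value and counts as a hit.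

B: And the new bond?

A: There the calculation finds C3-C8 at 2.38 Å, and the finished bond has C3-C8 at 1.52 Å at the product end of the path. The blind forecast of 2.15 Å for C3-C8 at the transition state is 0.23 Å shorter than the calculated value.

B: Which motion carries the molecule over the top?

A: The saddle point has a single imaginary frequency of 558i cm-1. Within that mode, of the stretching of the two forming and breaking bonds in the imaginary mode, C3-N1 makes up 86%.

B: How high is it?

A: A convention comes in here: unless something else is named, an energy here is an electronic energy at ωB97M-V/def2-TZVP on geometries from B3LYP-D3(BJ)/def2-SVP in the gas phase, and a barrier is counted from the minimum at the reactant end of the path. The climb comes out as a barrier in electronic energy above the minimum at the reactant end of the path at ωB97M-V/def2-TZVP//B3LYP-D3(BJ)/def2-SVP in the gas phase that comes to 14.7 kcal/mol. For the height, the blind forecast of 20.0 kcal/mol for the barrier in electronic energy above the minimum at the reactant end of the path at ωB97M-V/def2-TZVP//B3LYP-D3(BJ)/def2-SVP in the gas phase lies 5.3 kcal/mol over the calculated value.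

B: What lies on the other side?

A: The step ends with a reaction energy of -78.7 kcal/mol in electronic energy between the minima at the two ends of the path at ωB97M-V/def2-TZVP//B3LYP-D3(BJ)/def2-SVP in the gas phase, and the path runs in one stage.

B: How far have the bonds come at the top?

A: A word on terms: by bond order is meant the Wiberg bond order in the IAO basis, by charge the IAO charge, at B3LYP-D3(BJ)/def2-SVP. In that measure C3-N1 has made 41% of its change in bond order at the transition state, and C3-C8 has made 27% of its change in bond order. On average the two forming and breaking bonds stand at 34% of their change in bond order.

B: So where along the path does the saddle point sit?

A: As to its place, the blind forecast that the transition state would be early holds: the saddle point is early.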